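Let us begin with what the forecaster could see and what it could not. It saw the two structures, the bonds that change, the level and the medium. It saw no number of the calculation. We put the step on the board as drawn: `CC(=O)[CH:1]=[N+:3]=[N-:5].COC[C:4]1=[CH:2]CCC1>>COC[C@:4]12CCC[C@H:2]1[C@H:1](C(C)=O)[N:3]=[N:5]2`.

The step drawn here, read from left to right, is a 1,3-dipolar cycloaddition of a diazo compound to an alkene. Partner A is `CC(=O)[CH:1]=[N+:3]=[N-:5]`, which bears C1, N3 and N5, and partner B is `COC[C:4]1=[CH:2]CCC1`, which bears C2 and C4. Reading the drawing, C1 carries the acetyl group and C4 carries the methoxymethyl group. C2 and C4 both belong to the five-membered ring of partner B. Two bonds form, C1-C2 and N5-C4, so a new five-membered ring closes through C1, N3, N5, C4 and C2. C2-C4 drops to a single bond, and so does C1-N3. We are looking at the path on which the acetyl carbonyl group is s-trans to the reacting C1-N3 double bond.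

Now we follow the forecaster's reasoning. The forecaster reasoned that the acetyl group on C1 would lower the empty orbital of the dipole. It reasoned that the alkyl-substituted alkene would be a modestly electron-rich partner. The main interaction should then pair the filled alkene orbital with the empty orbital of the dipole. That pairing should draw C1 toward C2, the less substituted alkene carbon. One would expect N5 to stay further away from the quaternary-to-be C4. The forecaster expected C1-C2 to be clearly shorter than N5-C4 at the transition state. The transition state was expected to be central, neither early nor late.

For the barrier, the forecaster judged the intrinsic electronic cost with this unactivated, trisubstituted alkene to be moderate. It expected a large entropic penalty in the free energy for bringing two molecules together. The acetyl group should partly lose its conjugation as C1 pyramidalizes, and that should push the barrier up somewhat. The forecaster concluded with one figure for the free-energy barrier and one length for each forming bond.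

Let us turn to the calculation and take the carbon-carbon contact. The optimised structure has C1-C2 measuring 2.25 Å at the transition state. The forecast of 2.25 Å for C1-C2 came out exactly right, which counts as a hit. The contact between nitrogen and carbon comes next, with N5-C4 measuring 2.22 Å. The forecast of 2.50 Å for N5-C4 came out 0.28 Å too long. For comparison, we write beside them C1-C2 measuring 1.53 Å at the product end of the path and N5-C4 measuring 1.50 Å.

We need a scale now: the bond orders are of Wiberg's kind, in the IAO basis and the charges are IAO charges, at B3LYP-D3(BJ)/def2-SVP. On it we read C1-C2 with a bond order of 0.34 at the transition state and N5-C4 with a bond order of 0.31. The bonds already present show C1-N3 with a bond order of 1.24, C2-C4 with a bond order of 1.49 and N3-N5 with a bond order of 2.26. The two forming bonds have made 34% of their change in bond order on average. The blind forecast that the transition state would be central does not hold: the transition state is early. Along the path the bonds change in one stage, and at the transition state, C1-C2 and N5-C4 are about equally far along, with a synchronicity of 0.97 at the transition state.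

Energies come last on our board. What follows is free energy (harmonic, 1 atm) at PBE0-D3(BJ)/def2-TZVP on geometries from B3LYP-D3(BJ)/def2-SVP in the gas phase, with each barrier counted from the separated molecules, wherever nothing else is named. For the step from end to end, the calculation has a reaction energy of -15.7 kcal/mol at PBE0-D3(BJ)/def2-TZVP//B3LYP-D3(BJ)/def2-SVP in the gas phase, in free energy (harmonic, 1 atm), between the separate, relaxed molecules of the two sides. Taking the climb apart into its parts, the 23.4 kcal/mol of electronic energy to distort partner A, the 9.2 kcal/mol of electronic energy to distort partner B and the electronic interaction energy of -22.0 kcal/mol between them add up to the barrier of 10.6 kcal/mol in electronic energy above the separated molecules at B3LYP-D3(BJ)/def2-SVP in the gas phase. The height we set out to estimate is a 30.2 kcal/mol barrier at PBE0-D3(BJ)/def2-TZVP//B3LYP-D3(BJ)/def2-SVP in the gas phase, in free energy (harmonic, 1 atm), above the separated molecules. The blind forecast of 30.0 kcal/mol for the barrier in free energy (harmonic, 1 atm) above the separated molecules at PBE0-D3(BJ)/def2-TZVP//B3LYP-D3(BJ)/def2-SVP in the gas phase came out 0.2 kcal/mol too low, which counts as a hit.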